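`C=CC[N+:9](=[CH2:6])[O-:5].NC(=O)[CH:4]=[CH2:2]`

C6-C4 and O5-C2 are the two bonds to make, here: `C=CC[N+:9](=[CH2:6])[O-:5].NC(=O)[CH:4]=[CH2:2]>>C=CC[N:9]1[CH2:6][C@H:4](C(N)=O)[CH2:2][O:5]1`. The step drawn here, read from left to right, is a 1,3-dipolar cycloaddition of a nitrone to an alkene. Note to self on who is who. The nitrone is `C=CC[N+:9](=[CH2:6])[O-:5]`: N9 carries an allyl group, a formal plus charge, a double bond to the methylene carbon C6 and a single bond to O5, which has the formal minus charge and nothing else attached. C6 has two hydrogens. The alkene is `[CH2:2]=[CH:4]C(N)=O`, acrylamide: C4 holds one hydrogen and the carbamoyl group, and C2 is the methylene end. Nothing is drawn as breaking outright, easy to forget. C6-N9 drops to a single bond, and C4-C2 drops to a single bond. Product: `C=CC[N:9]1[CH2:6][C@H:4](C(N)=O)[CH2:2][O:5]1`, a five-membered ring running N9, C6, C4, C2, O5 and back to N9, with the formal charges gone from N9 and O5. C4 is a stereocentre there, drawn with one configuration. Every barrier is taken from the separated molecules; a solvent model enters by single points alone, on the geometries optimised in the gas phase; all barriers rest on electronic energies from B3LYP-D3(BJ)/def2-SVP. In a conductor-like polarizable continuum model of acetonitrile this step's barrier is 4.6 kcal/mol; in the SMD (solvation model based on density) continuum model of acetonitrile it is 3.8 kcal/mol; the shift with the change of model is -0.8 kcal/mol. Across the 513 steps counted in this class, the same change of model shifts the barrier by -0.6 kcal/mol in the median, and by -1.0 kcal/mol to -0.1 kcal/mol in eight of ten; this step belongs to those counted and lies within that span. Should a further step of the class come up, the barrier in the SMD model of acetonitrile is estimated as the one in the conductor-like model of acetonitrile less 0.6 kcal/mol; the margin that goes with the estimate is 0.5 kcal/mol, the span's greatest distance from the median; the margin is as wide as the shift scatters in the class and says nothing of a model's accuracy; with 0.5 kcal/mol of margin on 0.6 kcal/mol, eight cases of ten share the sign of the shift, while its size runs from -1.0 kcal/mol to -0.1 kcal/mol. Taking this step as the case, 4.6 kcal/mol less 0.6 kcal/mol is 4.0 kcal/mol; in the SMD model of acetonitrile the calculation finds 3.8 kcal/mol, a distance of 0.2 kcal/mol, inside the margin; had nothing been taken off, 0.8 kcal/mol would lie between the two.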